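`[CH3:3][OH:7].CC(C)(C)[C:2](C(F)(F)F)=[O:4]>>[CH2:3]=[O:7].CC(C)(C)[C@H:2](C(F)(F)F)[OH:4]`

`[CH3:3][OH:7].FC(F)(F)[C:2](C1OCCO1)=[O:4]>>[CH2:3]=[O:7].FC(F)(F)[C@H:2](C1OCCO1)[OH:4]`

As drawn, from left to right, either reaction is an uncatalysed transfer of two hydrogens from an alcohol to a carbonyl group.

Same in the tert-butyl member and the 1,3-dioxolan-2-yl member: the alcohol is methanol, with H3 on its carbon C3 and H7 on its oxygen O7, and the carbonyl partner is a ketone whose carbon C2 is double-bonded to O4 and carries a trifluoromethyl group. The bond changes are the same too. H3-C2 forms and H7-O4 forms; H3-C3 breaks and O7-H7 breaks. C3-O7 rises to a double bond, and C2-O4 drops to a single bond.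

What differs is the second group on the ketone carbon. In the tert-butyl member it is a carbon bearing three methyl groups. In the 1,3-dioxolan-2-yl member it is a saturated five-membered ring of two oxygens and three carbons: two methylene carbons, plus the carbon between the two oxygens, which is the point of attachment. Either way the changed group sits directly on C2, the atom that takes up H3. None of its own bonds forms or breaks.

Methanol gives formaldehyde in both. The ketone gives a secondary alcohol: C2 bears the former H3, the hydroxyl oxygen O4 with the former H7, the trifluoromethyl group and the changed group, and is drawn as a stereocentre of one configuration.

The geometries come from the gas phase for both media; the two barriers have the same kind of zero: the separated molecules; at 1.0 kcal/mol or less a gap counts as too close to call; electronic energy and the level B3LYP-D3(BJ)/def2-SVP apply to every barrier here.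

In the gas phase the calculation gives 18.6 kcal/mol for the tert-butyl member and 13.8 kcal/mol for the 1,3-dioxolan-2-yl member; the gap is 4.8 kcal/mol, and the lower barrier is the 1,3-dioxolan-2-yl member's.

For the tert-butyl member the barrier in a conductor-like polarizable continuum model of toluene is 20.0 kcal/mol, for the 1,3-dioxolan-2-yl member it is 15.1 kcal/mol; the 1,3-dioxolan-2-yl member's is the lower by 4.9 kcal/mol.

Between the gas phase and the conductor-like model of toluene the two barriers move by +1.4 kcal/mol (the tert-butyl member) and +1.3 kcal/mol (the 1,3-dioxolan-2-yl member); the 1,3-dioxolan-2-yl member's barrier less the tert-butyl member's makes a gap of -4.8 kcal/mol before the change and of -4.9 kcal/mol after, a move of 0.1 kcal/mol.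

Among 271 counted pairs that 267 reactions of the class form, barriers move by 1.4 kcal/mol in the median, gaps by 0.2 kcal/mol, each taken without its sign; in eight of ten pairs the gap moves by 0.5 kcal/mol at most; the order that is called in the gas phase, in 163 pairs, stands in the conductor-like model of toluene in 144, is turned round in none and is too close to call in 19; this pair is among those counted.

Where a further pair of the class comes in, the gap in the conductor-like model of toluene is estimated as the gap in the gas phase, plus or minus 0.5 kcal/mol in eight cases of ten; a single barrier is another matter: its median move, 1.4 kcal/mol, is at least twice the gap's, 0.2 kcal/mol; these numbers leave aside how near the continuum model comes to the truth.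

Worked on this pair: a move of 0.1 kcal/mol, within the allowance of 0.5 kcal/mol; the 1,3-dioxolan-2-yl member has the lower barrier in the gas phase and in the conductor-like model of toluene alike: the order holds.

How often such an estimate holds was counted on some computed cases of the class; for further cases it may hold less often.

The gas-phase barriers are better taken from ωB97M-V/def2-TZVP, which on the same geometries gives 27.8 kcal/mol for the tert-butyl member and 23.6 kcal/mol for the 1,3-dioxolan-2-yl member.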